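The question is how high the barrier stands in the reaction `Br[C:9]([CH:6]=[CH2:5])=[CH2:7].O=C[C:8](F)=[CH2:3]>>O=C[C@:8]1(F)[CH2:7][C:9](Br)=[CH:6][CH2:5][CH2:3]1` and in its six relatives with another group on C9, and which other quantity changes along with it from member to member.

Two new bonds have to be made: C5-C3 forms, and C7-C8 forms. Of the drawn double bonds, C3-C8 drops to a single bond, C9-C7 drops to a single bond, and C5-C6 drops to a single bond. C6-C9 rises to a double bond. The reacting atoms C3, C5, C6, C9, C7 and C8 form a ring of six atoms at the transition state in every member. The drawn product `O=C[C@@:8]1(F)[CH2:3][CH2:5][CH:6]=[C:9](Br)[CH2:7]1` holds these atoms in one ring, with C6-C9 as its double bond.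

One reactant stays unchanged throughout: `O=C[C:8](F)=[CH2:3]`, which bears the fluorine and the formyl group on C8, with C3 as its methylene end. The other reactant is the diene, here `Br[C:9]([CH:6]=[CH2:5])=[CH2:7]`, with bromine on C9. Only the group on C9 changes. C9 is one of the diene's two inner carbons and is bonded directly to C7, one of the two diene carbons that take a new bond. C5, the other one, lies two bonds from C9, beyond C6. The group stays on C9 through the whole reaction, and in the product it stands on a ring carbon of the C6-C9 double bond.

The members sort by the atom that joins the group to C9. In the ethyl member `C=CC(=C)CC`, the cyclopropyl member `C=CC(=C)C1CC1` and the trifluoromethyl member `C=CC(=C)C(F)(F)F`, that atom is carbon. In the methoxy member `C=CC(=C)OC` and the acetoxy member `C=CC(=C)OC(C)=O`, it is oxygen. In the methylsulfonyl member `C=CC(=C)S(C)(=O)=O` it is sulfur, and in the bromo member it is the bromine itself.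

How high are the barriers? What follows is electronic energy at ωB97M-V/def2-TZVP on geometries from B3LYP-D3(BJ)/def2-SVP in the gas phase, with each barrier counted from the separated molecules, wherever nothing else is named. The members are compared by their exo transition states, and the endo ones are left out. Beginning with the member drawn above, the barrier in electronic energy above the separated molecules at ωB97M-V/def2-TZVP//B3LYP-D3(BJ)/def2-SVP in the gas phase for the bromo member, 18.1 kcal/mol, and that for the ethyl member, 17.3 kcal/mol, are about the same. The acetoxy member goes beside the cyclopropyl member: the barrier in electronic energy above the separated molecules at ωB97M-V/def2-TZVP//B3LYP-D3(BJ)/def2-SVP in the gas phase for the acetoxy member, 17.4 kcal/mol, and that for the cyclopropyl member, 17.0 kcal/mol, are about the same. The methylsulfonyl member pairs with the trifluoromethyl member: the barrier in electronic energy above the separated molecules at ωB97M-V/def2-TZVP//B3LYP-D3(BJ)/def2-SVP in the gas phase for the methylsulfonyl member, 15.6 kcal/mol, and that for the trifluoromethyl member, 16.4 kcal/mol, are about the same. For the seventh, the calculation gives a barrier for the methoxy member of 19.1 kcal/mol in electronic energy above the separated molecules at ωB97M-V/def2-TZVP//B3LYP-D3(BJ)/def2-SVP in the gas phase. Over all seven, the series has a range of 3.5 kcal/mol between the lowest and the highest value of the barrier in electronic energy above the separated molecules at ωB97M-V/def2-TZVP//B3LYP-D3(BJ)/def2-SVP in the gas phase in the series.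

How far have the two new bonds come at the transition state? Bond orders are Wiberg bond orders in the IAO basis, at B3LYP-D3(BJ)/def2-SVP. C5-C3 stands at 49% of its change in bond order at the transition state of the methoxy member, and C7-C8 stands at 23% of its change in bond order. C5-C3 stands at 45% of its change in bond order at the transition state of the methylsulfonyl member, and C7-C8 stands at 23% of its change in bond order. At the transition state of the acetoxy member, C5-C3 is further along than C7-C8. Where on the path does the saddle point lie? The transition state is early in all seven members.

Do the distances in the forming ring change from member to member? In rising order of the length of C5-C3 at the transition state: the methoxy member, 2.03 Å; the acetoxy member, 2.07 Å, and the bromo member, 2.07 Å, and the ethyl member, 2.07 Å, and the cyclopropyl member, 2.09 Å, and the methylsulfonyl member, 2.09 Å, and the trifluoromethyl member, 2.09 Å, about the same. The other new bond comes with C7-C8 measuring 2.49 Å at the transition state of the trifluoromethyl member and C7-C8 measuring 2.53 Å at the transition state of the bromo member.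

The last quantity is the reaction energy of each member. In rising order of the reaction energy in electronic energy between the separate, relaxed molecules of the two sides at ωB97M-V/def2-TZVP//B3LYP-D3(BJ)/def2-SVP in the gas phase: the methylsulfonyl member, -52.6 kcal/mol, and the trifluoromethyl member, -52.4 kcal/mol, and the acetoxy member, -51.6 kcal/mol, about the same; the bromo member, -50.5 kcal/mol, and the cyclopropyl member, -50.5 kcal/mol, and the ethyl member, -50.3 kcal/mol, and the methoxy member, -49.7 kcal/mol, about the same. Does the reaction energy go along with the barrier here? Among the seven members, in every pair that differs in both, the lower barrier in electronic energy above the separated molecules at ωB97M-V/def2-TZVP//B3LYP-D3(BJ)/def2-SVP in the gas phase goes with the lower reaction energy between the separate, relaxed molecules of the two sides; in four further pairs the barrier differs though the reaction energy does not.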